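Start with the drawing and with what hangs on the atoms that have to react: `O=C(C(F)(F)F)[C:3]#[N+:8][S-:5].FC(F)(F)/[N:1]=[CH:4]/c1ccccc1>>O=C(C(F)(F)F)[C:3]1=[N:8][S:5][N:1](C(F)(F)F)[C@@H:4]1c1ccccc1`. On the left, C3 carries a carbonyl group, and the carbonyl carbon in turn carries a trifluoromethyl group. At the other end of that chain, N8 has a formal positive charge and carries S5, which has a formal negative charge. In the partner, C4 carries a phenyl ring and one hydrogen, and N1 carries a trifluoromethyl group. Two bonds form, C3-C4 and S5-N1. C4-N1 drops to a single bond. C3-N8 is drawn triple on the left and double on the right. The product as drawn holds a five-membered ring.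

The step drawn here, read from left to right, is a 1,3-dipolar cycloaddition of a nitrile sulfide to an imine. This way round is one of two ways in which these two partners could add; calculation alone does not settle which way such partners take in an experiment.

Anyone planning around this step has two plain questions: how high is the barrier for this way round, and how far does that figure differ from one level to another? The saddle point and the minima on both sides were optimised at B3LYP-D3(BJ)/def2-SVP, and every other level here is a single point on those geometries. The setting, unless another is named: electronic energy, B3LYP-D3(BJ)/def2-SVP, the gas phase, with a barrier measured from the separated molecules.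

How high is the step, then? The geometry's own level gives it a 5.5 kcal/mol barrier above the separated molecules, in electronic energy at B3LYP-D3(BJ)/def2-SVP in the gas phase. Now the single points, one level at a time. The first of them shows a 17.1 kcal/mol barrier above the separated molecules, in electronic energy at B3LYP/6-31G(d)//B3LYP-D3(BJ)/def2-SVP in the gas phase. The second, in the same basis set, shows a 5.7 kcal/mol barrier above the separated molecules, in electronic energy at B3LYP-D3(BJ)/6-31G(d)//B3LYP-D3(BJ)/def2-SVP in the gas phase. Third comes a 9.1 kcal/mol barrier above the separated molecules, in electronic energy at B3LYP-D3(BJ)/def2-TZVP//B3LYP-D3(BJ)/def2-SVP in the gas phase. The fourth carries a 9.0 kcal/mol barrier above the separated molecules, in electronic energy at M06-2X/6-311+G(d,p)//B3LYP-D3(BJ)/def2-SVP in the gas phase. The fifth carries a 9.0 kcal/mol barrier above the separated molecules, in electronic energy at ωB97M-V/def2-TZVP//B3LYP-D3(BJ)/def2-SVP in the gas phase.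

Now the reaction energies, taken in the same order of levels. The geometry's own level has a reaction energy that comes to -28.5 kcal/mol between the separate, relaxed molecules of the two sides, in electronic energy at B3LYP-D3(BJ)/def2-SVP in the gas phase. The first single point has a reaction energy that comes to -17.2 kcal/mol between the separate, relaxed molecules of the two sides, in electronic energy at B3LYP/6-31G(d)//B3LYP-D3(BJ)/def2-SVP in the gas phase. The second has a reaction energy that comes to -28.7 kcal/mol between the separate, relaxed molecules of the two sides, in electronic energy at B3LYP-D3(BJ)/6-31G(d)//B3LYP-D3(BJ)/def2-SVP in the gas phase. Third comes a reaction energy that comes to -25.7 kcal/mol between the separate, relaxed molecules of the two sides, in electronic energy at B3LYP-D3(BJ)/def2-TZVP//B3LYP-D3(BJ)/def2-SVP in the gas phase. The fourth shows a reaction energy that comes to -34.9 kcal/mol between the separate, relaxed molecules of the two sides, in electronic energy at M06-2X/6-311+G(d,p)//B3LYP-D3(BJ)/def2-SVP in the gas phase. The fifth shows a reaction energy that comes to -40.4 kcal/mol between the separate, relaxed molecules of the two sides, in electronic energy at ωB97M-V/def2-TZVP//B3LYP-D3(BJ)/def2-SVP in the gas phase.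

Back to the barrier: how far does each single point stand from the geometry's own level? Taking them in the same order, set against B3LYP-D3(BJ)/def2-SVP, B3LYP/6-31G(d)//B3LYP-D3(BJ)/def2-SVP raises the barrier, counted from the separated molecules, by 11.6 kcal/mol; both barriers are in electronic energy in the gas phase. For the second, set against B3LYP-D3(BJ)/def2-SVP, B3LYP-D3(BJ)/6-31G(d)//B3LYP-D3(BJ)/def2-SVP moves the barrier, counted from the separated molecules, by 0.2 kcal/mol: the two values count as about the same; both barriers are in electronic energy in the gas phase. For the third, set against B3LYP-D3(BJ)/def2-SVP, B3LYP-D3(BJ)/def2-TZVP//B3LYP-D3(BJ)/def2-SVP raises the barrier, counted from the separated molecules, by 3.6 kcal/mol; both barriers are in electronic energy in the gas phase. For the fourth, set against B3LYP-D3(BJ)/def2-SVP, M06-2X/6-311+G(d,p)//B3LYP-D3(BJ)/def2-SVP raises the barrier, counted from the separated molecules, by 3.5 kcal/mol; both barriers are in electronic energy in the gas phase. And for the fifth, set against B3LYP-D3(BJ)/def2-SVP, ωB97M-V/def2-TZVP//B3LYP-D3(BJ)/def2-SVP raises the barrier, counted from the separated molecules, by 3.5 kcal/mol; both barriers are in electronic energy in the gas phase.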